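`[Cl:3][C:4][Cl:9].CC(C)(C)C[C:5]#[CH:8]`

Two chlorine atoms, Cl3 and Cl9, sit on C4, and a neopentyl group sits on C5 of the alkyne, as the reaction shows: `[Cl:3][C:4][Cl:9].CC(C)(C)C[C:5]#[CH:8]>>CC(C)(C)C[C:5]1=[CH:8][C@@:4]1([Cl:3])[Cl:9]`. As drawn, from left to right, this step is an addition of a singlet carbene to an alkyne (a cyclopropene forms). Take the left side one molecule at a time. The carbene is dichlorocarbene: C4 carries Cl3 and Cl9 and nothing else, with two bonds drawn to it, no hydrogen and no carbon neighbour. Neither molecule has a formal charge. The alkyne is a hydrocarbon of seven carbons with its triple bond at the end of the chain. C8 is the end carbon and bears one hydrogen. C5 is the inner alkyne carbon and bears a methylene group, and that methylene is joined to a quaternary carbon with three methyl groups, a tert-butyl group. The tert-butyl group therefore stands one carbon away from C5 and two carbons away from C8, and the two alkyne carbons differ: one bears a hydrogen, the other a carbon chain. The chain holds no heteroatom and no further multiple bond, and it comes through the step unchanged. The reacting atoms are C4, C5 and C8. Two bonds form, C4-C8 and C4-C5, one from the carbene carbon to each alkyne carbon. C8-C5 drops to a double bond. No atom leaves either molecule. What is new in the product is a three-membered carbon ring of C4, C5 and C8 with a double bond in it: C4 now bears two ring bonds and both chlorines, C5 the neopentyl group, and C8 its hydrogen. On geometries from B3LYP-D3(BJ)/def2-SVP throughout: electronic energies in the gas phase, with barriers from the complex of the two partners. At B3LYP-D3(BJ)/def2-SVP the saddle point lies 1.5 kcal/mol below the separated molecules and above the complex to which they first bind, 5.5 kcal/mol below them: the barriers here count from that complex. Keep basis-set superposition in mind: with a double-zeta basis, partners that sit close use each other's basis functions, so the complex and the saddle point both come out a few kcal/mol too low relative to the separated molecules. 4.0 kcal/mol at B3LYP-D3(BJ)/def2-SVP, 4.8 kcal/mol at B3LYP-D3(BJ)/def2-TZVP: this step's barrier moves by +0.8 kcal/mol between the two. Of its class 111 steps are computed alike: for them that move has a median of +0.6 kcal/mol, and eight of ten lie between 0.0 kcal/mol and +1.1 kcal/mol: this step lies inside that span. For a next step of this class computed alike: add the class's median to the barrier at B3LYP-D3(BJ)/def2-SVP and allow for 0.6 kcal/mol: in eight of ten or more of these steps the sum lay that near the barrier at B3LYP-D3(BJ)/def2-TZVP. On this step itself 4.0 kcal/mol with the median added gives 4.6 kcal/mol, 0.2 kcal/mol from the 4.8 kcal/mol at B3LYP-D3(BJ)/def2-TZVP: within that allowance; with nothing added the two barriers lie 0.8 kcal/mol apart; this step is itself among the 111 steps counted.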